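The pair consists of two four-membered ring ketones, `C[C:1]1=[CH:5][C:7](=O)[C@@H:4]1c1ccco1` and `C[C:1]1=[CH:5][C:7](=O)[C@@H:4]1C1CCC1`. In both, a methyl group sits on C1, a hydrogen on C5 and the carbonyl oxygen on C7. They differ in the group on C4 alone. The 2-furyl group is a five-membered ring containing one oxygen atom, joined through the carbon next to that oxygen; the cyclobutyl group is a saturated four-membered carbon ring. In the reaction, C7-C4 breaks, C1-C4 rises to a double bond, C7-C5 rises to a double bond, and C5-C1 drops to a single bond. The four-membered ketone ring is open in both products, and a chain runs from the substituted carbon through C1 and C5 to C7 and its oxygen. The varied group sits directly on a reacting atom, one that loses its bond to C7 and takes on double-bond character toward C1.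

From these structures one would expect C4 to take on radical or allylic character as C7-C4 stretches. The forecaster reasoned that a group able to delocalize this character would lower the barrier. It thought the 2-furyl ring could overlap with the forming C1-C4 double bond and with the stretching C7-C4 bond. Its oxygen would also stabilize any partial positive character at C4. The saturated cyclobutyl group was expected to offer no extended conjugation and to behave like any secondary alkyl group. The forecaster concluded that the 2-furyl member would open with the lower barrier, and it judged how wide that gap would be.

Barriers are counted from the minimum at the reactant end of the path; unless something else is named they are given in electronic energy, in the gas phase, at ωB97M-V/def2-TZVP//B3LYP-D3(BJ)/def2-SVP. The blind forecast that the 2-furyl member would have the lower barrier holds: the barrier in electronic energy above the minimum at the reactant end of the path at ωB97M-V/def2-TZVP//B3LYP-D3(BJ)/def2-SVP in the gas phase for the cyclobutyl member, 31.1 kcal/mol, is higher than that for the 2-furyl member, 29.6 kcal/mol. On the size of the gap, the blind forecast of 4.0 kcal/mol for the gap by which the 2-furyl member would lie below the other, both barriers taken in electronic energy above the minimum at the reactant end of the path at ωB97M-V/def2-TZVP//B3LYP-D3(BJ)/def2-SVP in the gas phase, came out 2.5 kcal/mol too large. Across the pair, the barrier in electronic energy above the minimum at the reactant end of the path at ωB97M-V/def2-TZVP//B3LYP-D3(BJ)/def2-SVP in the gas phase of the cyclobutyl member lies 1.5 kcal/mol above that of the 2-furyl member.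

The group stands on C4. The next atom to ask about at each transition state is that carbon itself. By bond order is meant the Wiberg bond order in the IAO basis, by charge the IAO charge, at B3LYP-D3(BJ)/def2-SVP. At the carbon carrying the varied group, the calculation finds C4 with a charge of -0.25 e at the transition state of the 2-furyl member, beside C4 with a charge of -0.23 e at the transition state of the cyclobutyl member. At the other end of the breaking bond, the charge on C7 at the transition state of the 2-furyl member, 0.41 e, and that at the transition state of the cyclobutyl member, 0.40 e, are about the same.

Where along the path does each saddle point stand? Here the transition state of the 2-furyl member is late, and the transition state of the cyclobutyl member is central. At the far end of the path, the reaction energy in electronic energy between the minima at the two ends of the path at ωB97M-V/def2-TZVP//B3LYP-D3(BJ)/def2-SVP in the gas phase for the 2-furyl member, -1.3 kcal/mol, is lower than that for the cyclobutyl member, 1.1 kcal/mol.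

A second pair of barriers remains for comparison. The 2-furyl member shows a barrier of 25.6 kcal/mol in electronic energy above the minimum at the reactant end of the path at B3LYP-D3(BJ)/def2-SVP in the gas phase for the 2-furyl member. The cyclobutyl member shows a barrier of 28.3 kcal/mol in electronic energy above the minimum at the reactant end of the path at B3LYP-D3(BJ)/def2-SVP in the gas phase for the cyclobutyl member.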